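How far along are the two new ring bonds when this pair of molecules passes its saddle point? I start with the drawing. `Fc1ccc([N:5]=[N+:6]=[N-:1])cc1.CC(=O)[N:2]=[C:7]=O>>CC(=O)[n:2]1[n:1][n:6][n:5](-c2ccc(F)cc2)[c:7]1=O`. As drawn, from left to right, this step is a 1,3-dipolar cycloaddition of an organic azide to an isocyanate. Partner A is `[N-:1]=[N+:6]=[N:5]c1ccc(F)cc1`, which bears N1, N5 and N6, and partner B is `CC(=O)[N:2]=[C:7]=O`, which bears N2 and C7.

I read off the atoms. N5 carries the fluorinated benzene ring. N1 is the terminal nitrogen of the chain N5, N6, N1. N2 carries the acetyl group, and C7 carries a doubly bonded oxygen on both sides of the arrow. Two bonds must form: N5-C7 and N1-N2. The product holds a five-membered ring. C7-N2 drops to a single bond. N5-N6 drops to a single bond as well. That gives me my questions. How long are the new contacts at the saddle point? How much of the change has happened there? Which partner gives electrons? What does the bending cost?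

I go to the transition state. There the reacting atoms form a ring of five atoms. The optimised structure has 1.91 Å for N5-C7 and 2.13 Å for N1-N2 at the transition state. Its vibrations include a single imaginary frequency of 443i cm-1. To grade those contacts, I fix a term: by bond order is meant the Wiberg bond order in the IAO basis, by charge the IAO charge, at B3LYP-D3(BJ)/def2-SVP. The new contacts carry an N5-C7 bond order of 0.41 at the transition state and an N1-N2 bond order of 0.30. Among the old bonds I find an N5-N6 bond order of 1.36 and a C7-N2 bond order of 1.55. How far is that along the whole change? On average the two forming bonds stand at 33% of their change in bond order. That settles my opening question: the saddle point is early, and the path runs in one stage.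

Now I turn to energies. The level is ωB97M-V/def2-TZVP//B3LYP-D3(BJ)/def2-SVP in the gas phase, the energies are given in free energy (low modes after Grimme, 1 atm) and a barrier is counted from the separated molecules, unless something else is named. Which partner gives electrons? The gap from the HOMO of partner A to the LUMO of partner B at B3LYP-D3(BJ)/def2-SVP, 5.1 eV, is smaller than the gap from the HOMO of partner B to the LUMO of partner A at B3LYP-D3(BJ)/def2-SVP, 6.7 eV. In the calculation, partner A has given up 0.13 e of charge at the transition state, and partner B has taken up 0.13 e of charge at the transition state.

Next, the bending. The electronic distortion energy of partner B at B3LYP-D3(BJ)/def2-SVP in the gas phase, 19.6 kcal/mol, is smaller than that of partner A, 22.7 kcal/mol. The 22.7 kcal/mol of electronic energy to distort partner A, the 19.6 kcal/mol of electronic energy to distort partner B and the electronic interaction energy of -21.1 kcal/mol between them add up to the barrier of 21.2 kcal/mol in electronic energy above the separated molecules at B3LYP-D3(BJ)/def2-SVP in the gas phase.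

How high is the barrier itself? I take the final figure from the calculation: a barrier of 40.1 kcal/mol at ωB97M-V/def2-TZVP//B3LYP-D3(BJ)/def2-SVP in the gas phase, in free energy (low modes after Grimme, 1 atm), above the separated molecules. Where does the step end? The ring product stands at a reaction energy of -6.2 kcal/mol at ωB97M-V/def2-TZVP//B3LYP-D3(BJ)/def2-SVP in the gas phase, in free energy (low modes after Grimme, 1 atm), between the separate, relaxed molecules of the two sides.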